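`COC(=O)[CH:9]=[N+:3]=[N-:5].N#CC[N:6]=[CH2:1]`

Start with what sits on the reacting atoms. C9 carries the ester group and one hydrogen, and it is bonded to N3, the middle atom of the diazo unit, with N5 at the end. In the other molecule, C1 is a bare methylene end, double-bonded to N6, and N6 carries a methylene group that ends in a cyano group. Here is the step: `COC(=O)[CH:9]=[N+:3]=[N-:5].N#CC[N:6]=[CH2:1]>>COC(=O)[C@@H:9]1[N:3]=[N:5][N:6](CC#N)[CH2:1]1`. The step drawn here, read from left to right, is a 1,3-dipolar cycloaddition of a diazo compound to an imine. C9-C1 forms, N5-N6 forms, and a ring of five atoms closes, built from C9, N3, N5, N6 and C1. C9-N3 drops to a single bond, and C1-N6 drops to a single bond.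

So how high is the barrier of this step? Is that one number or several? What happens to it when you change the kind of energy, the level or the medium? Take this as your footing: the level is ωB97M-V/def2-TZVP//B3LYP-D3(BJ)/def2-SVP in the gas phase and the energies are given in electronic energy, unless something else is named; a barrier is counted from the separated molecules. On that footing, the saddle point carries a barrier in electronic energy above the separated molecules at ωB97M-V/def2-TZVP//B3LYP-D3(BJ)/def2-SVP in the gas phase that comes to 18.0 kcal/mol.

Now add the vibrations. What does the zero-point energy give you? The step then has a barrier in electronic energy with zero-point energy above the separated molecules at ωB97M-V/def2-TZVP//B3LYP-D3(BJ)/def2-SVP in the gas phase that comes to 19.6 kcal/mol. The enthalpy of activation is the heat content of the saddle point minus that of the separated molecules, with thermal motion included, at constant pressure. For this step you find a barrier in enthalpy above the separated molecules at ωB97M-V/def2-TZVP//B3LYP-D3(BJ)/def2-SVP in the gas phase that comes to 18.8 kcal/mol. Move on to free energy, and you meet a barrier in free energy (harmonic, 1 atm) above the separated molecules at ωB97M-V/def2-TZVP//B3LYP-D3(BJ)/def2-SVP in the gas phase that comes to 32.6 kcal/mol. What about the low modes? Their treatment brings you to a barrier in free energy (low modes after Grimme, 1 atm) above the separated molecules at ωB97M-V/def2-TZVP//B3LYP-D3(BJ)/def2-SVP in the gas phase that comes to 33.4 kcal/mol. And the standard state? The harmonic route now has a barrier in free energy (harmonic, 1 M) above the separated molecules at ωB97M-V/def2-TZVP//B3LYP-D3(BJ)/def2-SVP in the gas phase that comes to 30.7 kcal/mol. The other route has a barrier in free energy (low modes after Grimme, 1 M) above the separated molecules at ωB97M-V/def2-TZVP//B3LYP-D3(BJ)/def2-SVP in the gas phase that comes to 31.5 kcal/mol.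

Keep the geometries and change the method: the barrier in electronic energy above the separated molecules in the gas phase, always with the saddle point and the minima on both sides as optimised at B3LYP-D3(BJ)/def2-SVP, comes to 13.8 kcal/mol at B3LYP-D3(BJ)/def2-SVP, 12.8 kcal/mol at PBE0-D3(BJ)/def2-SVP, 15.7 kcal/mol at PBE0-D3(BJ)/def2-TZVP and 18.0 kcal/mol at ωB97M-V/def2-TZVP. And against the level of the geometry itself? Set against B3LYP-D3(BJ)/def2-SVP, PBE0-D3(BJ)/def2-TZVP//B3LYP-D3(BJ)/def2-SVP raises the barrier, counted from the separated molecules, by 1.9 kcal/mol, both in electronic energy in the gas phase.

Last, surround the molecules with a continuum. Going from the gas phase to a conductor-like polarizable continuum model of acetonitrile at B3LYP-D3(BJ)/def2-SVP, in electronic energy, raises the barrier, counted from the separated molecules, by 2.1 kcal/mol. Switch the model, and going from the gas phase to the SMD (solvation model based on density) continuum model of acetonitrile at B3LYP-D3(BJ)/def2-SVP, in electronic energy, moves the barrier, counted from the separated molecules, by 0.4 kcal/mol, which counts as about the same. Switch the solvent, and going from the gas phase to a conductor-like polarizable continuum model of toluene at B3LYP-D3(BJ)/def2-SVP, in electronic energy, raises the barrier, counted from the separated molecules, by 1.2 kcal/mol. Switch the model once again, and going from the gas phase to the SMD (solvation model based on density) continuum model of toluene at B3LYP-D3(BJ)/def2-SVP, in electronic energy, moves the barrier, counted from the separated molecules, by 0.1 kcal/mol, which counts as about the same.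

Where does the step lead? The path has a reaction energy in electronic energy between the minima at the two ends of the path at B3LYP-D3(BJ)/def2-SVP in the gas phase that comes to -12.7 kcal/mol. The step ends with a reaction energy in electronic energy between the minima at the two ends of the path at ωB97M-V/def2-TZVP//B3LYP-D3(BJ)/def2-SVP in the gas phase that comes to -16.4 kcal/mol.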